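Notes to self on `C[CH:9]=[C:3](O)O.C=[CH:4][O:8]N>>C=[CH:4][CH:9](C)[C:3](O)(O)[O:8]N`. Start with what the drawing shows. In `C[CH:9]=[C:3](O)O` the atom C3 carries two hydroxyl groups and is double-bonded to C9, which bears a methyl group and one hydrogen. In `C=[CH:4][O:8]N` the atom C4 is one end of a vinyl group and is bonded to O8, and O8 in turn carries an amino group. In the product `C=[CH:4][CH:9](C)[C:3](O)(O)[O:8]N` the vinyl group is still there, now attached to C9, and O8 with its amino group sits on C3 next to the two hydroxyl groups.

The bookkeeping of bonds: C9-C4 forms, C3-O8 forms, C4-O8 breaks, and C3-C9 drops to a single bond. The reacting atoms C9, C4, O8 and C3 make a ring of four atoms at the transition state.

What would one say from the structures alone? The forecaster reasoned that a four-centre swap done in one synchronous motion would be orbitally unfavourable, so that the system should lean on polarity and take a staggered route. The forecaster pictured C9 as the nucleophilic end and C4 as the electrophilic carbon. It reasoned that C3 could carry positive charge with the support of its two oxygens. The carbon-carbon bond was expected to be made well before the carbon-oxygen bond at C4 loosens, and only then should the oxygen swing over to C3. The forecaster concluded that the path would run in two stages over a single saddle. It thought the saddle should sit midway along the carbon-carbon coordinate and would therefore be central. The forecaster argued that an uncharged carbon nucleophile and a poor neutral leaving group should make the barrier high.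

Now the computed path. Conventions, to be fixed once: what follows is electronic energy at B3LYP-D3(BJ)/def2-SVP in the gas phase wherever nothing else is named, with each barrier counted from the complex of the two partners; the bond orders are of Wiberg's kind, in the IAO basis.

A look at the four-membered ring on the reactant side of the saddle, with attention to the carbon-carbon contact against the two bonds to oxygen: at 26% of the stretch of the path in which the bonds change the electronic energy at B3LYP-D3(BJ)/def2-SVP in the gas phase is 51.4 kcal/mol above the complex of the two partners, with C9-C4 at 1.91 Å (bond order 0.44), C3-O8 at 2.26 Å (0.07), C4-O8 at 1.47 Å (0.88).

Where is the top? In the calculation, the transition state comes at 46% of the stretch of the path in which the bonds change. The climb comes out as a barrier in electronic energy above the complex of the two partners at B3LYP-D3(BJ)/def2-SVP in the gas phase that comes to 60.4 kcal/mol. A single point on the same geometry returns a barrier in electronic energy above the complex of the two partners at ωB97M-V/def2-TZVP//B3LYP-D3(BJ)/def2-SVP in the gas phase that comes to 62.8 kcal/mol. On the height, the blind forecast of 42.0 kcal/mol for the barrier in electronic energy above the complex of the two partners at B3LYP-D3(BJ)/def2-SVP in the gas phase was 18.4 kcal/mol too low. The blind forecast that the transition state would be central holds: judged by how far the bond changes have come, the transition state is central.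

Next thing to check is the oxygen, on the product side of the saddle, where O8 stands between its old partner C4 and its new partner C3: at 75% of the stretch of the path in which the bonds change the electronic energy at B3LYP-D3(BJ)/def2-SVP in the gas phase is 43.6 kcal/mol above the complex of the two partners, with C9-C4 at 1.54 Å (bond order 0.97), C3-O8 at 1.84 Å (0.53), C4-O8 at 2.01 Å (0.15).

What about the sequence of the changes? For the carbon-carbon bond, C9-C4 reaches half of its change at 29% of the stretch of the path in which the bonds change, and for the bond that is given up, C4-O8 reaches half of its change at 51% of that stretch. Concerning the sequence of these two, the blind forecast that C9-C4 would change before C4-O8 along the path holds: along the path C4-O8 lags behind C9-C4. For the other pair involving the carbon-carbon bond, along the path C3-O8 lags behind C9-C4. As to the shape of the path as a whole, the blind forecast that the path would run in two stages does not hold: along the path the bonds change in one stage.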